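Barrier notes: one saddle point, several honest numbers. Structures first: `CC(=O)[C:4](C)=[N+:5]=[N-:9].CCC[C:8]#[C:7]C>>CCC[C:8]1=[C:7](C)[C@:4](C)(C(C)=O)[N:5]=[N:9]1`. C4 is the diazo carbon and carries a methyl group and an acetyl group. N5 is bonded to C4, and N9 is the end of the chain, with a formal positive charge on N5 and a formal negative charge on N9. The partner is an internal alkyne: C7 bears a methyl group, and C8 bears a propyl group.

The step drawn here, read from left to right, is a 1,3-dipolar cycloaddition of a diazo compound to an alkyne.

C4-C7 forms and N9-C8 forms, so two new bonds close a ring of five atoms: C4, N5, N9, C8 and C7. As drawn, C7-C8 drops to a double bond and C4-N5 drops to a single bond. The formal charges are gone in the product. At the transition state, the carbonyl group on C4 is s-trans.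

How high is this saddle point? Does the figure change with the kind of energy? And which minimum serves as the zero?

Convention for these notes: what follows is electronic energy at ωB97M-V/def2-TZVP on geometries from B3LYP-D3(BJ)/def2-SVP in the gas phase, with each barrier counted from the separated molecules, wherever nothing else is named. The saddle point carries an 18.5 kcal/mol barrier in electronic energy above the separated molecules at ωB97M-V/def2-TZVP//B3LYP-D3(BJ)/def2-SVP in the gas phase.

Now the kinds of energy, one at a time, starting from that bare electronic figure. The next entry is a 19.4 kcal/mol barrier in electronic energy with zero-point energy above the separated molecules at ωB97M-V/def2-TZVP//B3LYP-D3(BJ)/def2-SVP in the gas phase. Then comes an 18.9 kcal/mol barrier in enthalpy above the separated molecules at ωB97M-V/def2-TZVP//B3LYP-D3(BJ)/def2-SVP in the gas phase. Free energy enters with a 33.6 kcal/mol barrier in free energy (harmonic, 1 atm) above the separated molecules at ωB97M-V/def2-TZVP//B3LYP-D3(BJ)/def2-SVP in the gas phase. The low-mode treatment gives a 33.6 kcal/mol barrier in free energy (low modes after Grimme, 1 atm) above the separated molecules at ωB97M-V/def2-TZVP//B3LYP-D3(BJ)/def2-SVP in the gas phase.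

One more choice remains for the free energies. The standard state of a free energy for dissolved species is the concentration, fixed by convention, at which each species is counted. On that footing the saddle point shows a 31.7 kcal/mol barrier in free energy (harmonic, 1 M) above the separated molecules at ωB97M-V/def2-TZVP//B3LYP-D3(BJ)/def2-SVP in the gas phase. Its low-mode counterpart is a 31.7 kcal/mol barrier in free energy (low modes after Grimme, 1 M) above the separated molecules at ωB97M-V/def2-TZVP//B3LYP-D3(BJ)/def2-SVP in the gas phase.

So far each count has started from the separated molecules. A second zero is open, and from it the calculation has a 24.1 kcal/mol barrier in electronic energy above the complex of the two partners at ωB97M-V/def2-TZVP//B3LYP-D3(BJ)/def2-SVP in the gas phase. The same saddle point also stands at a 28.8 kcal/mol barrier in free energy (harmonic, 1 M) above the complex of the two partners at ωB97M-V/def2-TZVP//B3LYP-D3(BJ)/def2-SVP in the gas phase. How far apart do the two zeros lie? Counted from the complex of the two partners the barrier in electronic energy at B3LYP-D3(BJ)/def2-SVP in the gas phase is 7.4 kcal/mol higher than counted from the separated molecules. One caution: in a basis of this size each partner borrows the other's basis functions once the two are close, which lowers the complex and the transition state by a few kcal/mol against the separated molecules (basis-set superposition).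

Last, where does the step lead? The step has a reaction energy that comes to -36.9 kcal/mol in electronic energy between the minima at the two ends of the path at B3LYP-D3(BJ)/def2-SVP in the gas phase. The same path shows a reaction energy that comes to -42.8 kcal/mol in electronic energy between the minima at the two ends of the path at ωB97M-V/def2-TZVP//B3LYP-D3(BJ)/def2-SVP in the gas phase.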